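Student: What happens in this step, `CCC(=O)[N-:6][N+:4](C)=[CH2:7].Cl[C:2]#[CH:1]>>CCC(=O)[N:6]1[N:4](C)[CH2:7][C:2](Cl)=[CH:1]1`, and how far does its barrier depend on the kind of calculation behind it?

Tutor: Two bonds have to be made, C7-C2 and N6-C1. As drawn, from left to right, this step is a 1,3-dipolar cycloaddition of an azomethine imine to an alkyne. One molecule holds a chain of three atoms, C7, N4 and N6. C7 is a methylene end, double-bonded to N4. N4 carries a methyl group and the formal positive charge. N6 carries the formal negative charge and a propanoyl group, attached through its carbonyl carbon. The other molecule is a terminal alkyne: C2 carries chlorine, C1 carries hydrogen, and a triple bond joins them. The methylene end C7 bonds to the chlorine-bearing C2, and N6 bonds to C1. In the same step, C7-N4 drops to a single bond and C2-C1 drops to a double bond. The product has a new, uncharged five-membered ring, in which C7 is the methylene carbon, C2 the alkene carbon bearing chlorine, and C1 the alkene carbon bonded to N6.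

Geometries from B3LYP-D3(BJ)/def2-SVP; on them electronic energies in the gas phase, barriers from the separated molecules. From B3LYP/def2-SVP to B3LYP-D3(BJ)/def2-SVP this step's barrier goes from 15.1 kcal/mol to 8.1 kcal/mol: by -7.0 kcal/mol. Over 54 steps of the class, computed alike, that change has a median of -7.6 kcal/mol; its middle eight tenths run from -9.3 kcal/mol to -6.8 kcal/mol: this step lies inside that span. An estimate for a next step of the class computed alike: its barrier at B3LYP/def2-SVP and the class's median on top, 1.7 kcal/mol either way, for the barrier at B3LYP-D3(BJ)/def2-SVP; eight of ten or more of the counted steps bear that out. Taken as it is, this step's barrier at B3LYP/def2-SVP misses the one at B3LYP-D3(BJ)/def2-SVP by 7.0 kcal/mol; with the median added it reads 7.5 kcal/mol and misses by 0.6 kcal/mol: within the allowance. This step is itself among the 54 steps counted.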